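In `C[C:5](C(O)C[CH:2](C)N)=[O:9]>>C[C:5]1([OH:9])C(O)C[C:2]1(C)N` the bonds to be made and broken lie among the named atoms C2, C5, O9 and H2. In this step, as in every member of its class, a carbon-carbon bond forms, a hydrogen-oxygen bond forms, a carbon-hydrogen bond breaks and a carbon-oxygen double bond becomes a single bond; the members are steps that start from one molecule, all from two public data sets and recomputed here. The class takes in which changing bonds share an atom and leaves out all else in a structure; in size the members go up to 10 non-hydrogen atoms. C2-C5 and O9-H2 are the two bonds to make, C2-H2 is the one bond to break, and C5-O9 drops to a single bond. The reactant `C[C:5](=[O:9])C(O)C[CH:2](C)N` is an open chain with no ring. C5 is a ketone carbon: it bears O9 as its carbonyl oxygen, a methyl group and a carbon that carries a hydroxyl group. C2 bears H2, a methyl group, an amino group and a methylene group. That methylene group is joined to the hydroxyl-bearing carbon, and these two carbons stand between C2 and C5 in the chain. At the saddle point the reacting atoms C2, C5, O9 and H2 form a ring of four atoms. The product `C[C:2]1(N)CC(O)[C:5]1(C)[OH:9]` holds a new carbocycle of four carbons, closed by C2-C5. In it C5 bears a methyl group and the new hydroxyl group, and C2 bears a methyl group and an amino group. Measured from the minimum at the reactant end of the path, the two barriers share one level, B3LYP-D3(BJ)/def2-SVP in the gas phase, which also gave geometries and harmonic frequencies; in this class one molecule passes through the saddle point. To the electronic barrier is added the change in zero-point energy, the energy that a molecule's vibrations keep even at absolute zero. The electronic barrier of this step, 84.3 kcal/mol, becomes 80.3 kcal/mol with zero-point energy: the correction amounts to -4.0 kcal/mol. -3.5 kcal/mol is the median correction over 96 of the class's steps, and -4.5 kcal/mol to -2.6 kcal/mol holds four in five of them; the step told here lies inside that range. To estimate a further step of this class, take 3.5 kcal/mol off its electronic barrier and expect to be within 1.0 kcal/mol, as for at least four in five counted steps. Here: 80.8 kcal/mol with the median correction, 80.3 kcal/mol by the calculation: 0.5 kcal/mol apart, inside the margin.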